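In `C/[CH:8]=[CH:7]/[CH2:2][CH2:6]/[CH:4]=[CH:9]/C=O` two alkene units are joined through a two-carbon saturated link. C8 carries a methyl group and is doubly bonded to C7. C7 is attached to the methylene carbon C2, C2 to the methylene carbon C6, and C6 to C4. C4 is doubly bonded to C9, and C9 bears the aldehyde group. The chain C8, C7, C2, C6, C4, C9 therefore has a double bond at each end and a single bond in the middle. In the product `C[C@H:8]([CH:7]=[CH2:2])[C@@H:9](C=O)[CH:4]=[CH2:6]` the connectivity is turned round. C8-C9 forms, and C2-C6 breaks. C7-C2 rises to a double bond, and C6-C4 rises to a double bond. C8-C7 drops to a single bond, and C4-C9 drops to a single bond. The methyl-bearing C8 and the aldehyde-bearing C9 become neighbouring stereocentres, each carrying a vinyl group, and the aldehyde group is no longer attached to an alkene carbon. At the saddle point the reacting atoms form a ring of six atoms, and the optimised structure has this ring in a boat shape, with the aldehyde carbonyl group s-trans to the reacting double bond beside it. The saddle point and the minima on both sides were optimised at B3LYP-D3(BJ)/def2-SVP in the gas phase; every other level enters as a single point on those geometries. How high is the barrier of this step, what is its reaction energy, and how does each number depend on the level that is named with it? The convention comes before any value: barriers are counted from the reactant at its lowest located minimum; unless something else is named they are given in electronic energy, in the gas phase, at B3LYP-D3(BJ)/def2-SVP. For the step as optimised, the calculation finds a barrier of 38.2 kcal/mol in electronic energy above the reactant at its lowest located minimum at B3LYP-D3(BJ)/def2-SVP in the gas phase. The product side is described by a reaction energy of 9.6 kcal/mol in electronic energy between the separate, relaxed molecules of the two sides at B3LYP-D3(BJ)/def2-SVP in the gas phase. What do the single points give? The level named next yields a barrier of 43.5 kcal/mol in electronic energy above the reactant at its lowest located minimum at B3LYP/6-31G(d)//B3LYP-D3(BJ)/def2-SVP in the gas phase. As for the shift, set against B3LYP-D3(BJ)/def2-SVP, B3LYP/6-31G(d)//B3LYP-D3(BJ)/def2-SVP raises the barrier, counted from the reactant at its lowest located minimum, by 5.2 kcal/mol, both in electronic energy in the gas phase. Its energy balance is a reaction energy of 12.7 kcal/mol in electronic energy between the separate, relaxed molecules of the two sides at B3LYP/6-31G(d)//B3LYP-D3(BJ)/def2-SVP in the gas phase. Two levels with another basis set remain. One of them returns a barrier of 44.4 kcal/mol in electronic energy above the reactant at its lowest located minimum at M06-2X/6-311+G(d,p)//B3LYP-D3(BJ)/def2-SVP in the gas phase. Here, set against B3LYP-D3(BJ)/def2-SVP, M06-2X/6-311+G(d,p)//B3LYP-D3(BJ)/def2-SVP raises the barrier, counted from the reactant at its lowest located minimum, by 6.2 kcal/mol, both in electronic energy in the gas phase. It comes with a reaction energy of 7.0 kcal/mol in electronic energy between the separate, relaxed molecules of the two sides at M06-2X/6-311+G(d,p)//B3LYP-D3(BJ)/def2-SVP in the gas phase. The remaining single point has a reaction energy of 8.0 kcal/mol in electronic energy between the separate, relaxed molecules of the two sides at ωB97X-D/6-311+G(d,p)//B3LYP-D3(BJ)/def2-SVP in the gas phase. Its activation value is a barrier of 46.8 kcal/mol in electronic energy above the reactant at its lowest located minimum at ωB97X-D/6-311+G(d,p)//B3LYP-D3(BJ)/def2-SVP in the gas phase. In this case, set against B3LYP-D3(BJ)/def2-SVP, ωB97X-D/6-311+G(d,p)//B3LYP-D3(BJ)/def2-SVP raises the barrier, counted from the reactant at its lowest located minimum, by 8.6 kcal/mol, both in electronic energy in the gas phase.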